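You keep saying "the barrier", but which number is it when several can be quoted for one saddle point?

The bonds to be made and broken come straight from the drawing: `Cl[C:2][CH2:3]c1ccccn1>>Cl/[CH:2]=[CH:3]/c1ccccn1`. H3-C2 forms and H3-C3 breaks, while C3-C2 rises to a double bond. C2 starts with two neighbours, the chlorine and C3, and H3 becomes its third. C3 carries the pyridine ring throughout. The step drawn here, read from left to right, is a 1,2-shift of hydrogen in a singlet carbene.

So we can ask two things. How high is the saddle point between these two ends? And what happens to that height when we change the way we count it? Keep one thing in view as we go: all these numbers describe one saddle point.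

We need a convention to begin with: what follows is electronic energy at ωB97M-V/def2-TZVP on geometries from B3LYP-D3(BJ)/def2-SVP in the gas phase, with each barrier counted from the reactant at its lowest located minimum, wherever nothing else is named. For this step the calculation finds a 9.0 kcal/mol barrier above the reactant at its lowest located minimum, in electronic energy at ωB97M-V/def2-TZVP//B3LYP-D3(BJ)/def2-SVP in the gas phase.

Now we walk through the kinds of energy, one at a time. Zero-point energy is the vibrational energy that a molecule retains even in its lowest quantum state. Including it gives a 7.2 kcal/mol barrier above the reactant at its lowest located minimum, in electronic energy with zero-point energy at ωB97M-V/def2-TZVP//B3LYP-D3(BJ)/def2-SVP in the gas phase. On the geometry's own level, the barrier, counted from the reactant at its lowest located minimum, falls by 1.8 kcal/mol when electronic energy with zero-point energy takes the place of electronic energy at B3LYP-D3(BJ)/def2-SVP in the gas phase.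

The next kind brings a 6.9 kcal/mol barrier above the reactant at its lowest located minimum, in enthalpy at ωB97M-V/def2-TZVP//B3LYP-D3(BJ)/def2-SVP in the gas phase. Again on the geometry's own level, the barrier, counted from the reactant at its lowest located minimum, falls by 2.1 kcal/mol when enthalpy takes the place of electronic energy at B3LYP-D3(BJ)/def2-SVP in the gas phase.

Then comes a 7.8 kcal/mol barrier above the reactant at its lowest located minimum, in free energy (harmonic, 1 atm) at ωB97M-V/def2-TZVP//B3LYP-D3(BJ)/def2-SVP in the gas phase. Giving the low modes their own treatment yields a 7.4 kcal/mol barrier above the reactant at its lowest located minimum, in free energy (low modes after Grimme, 1 atm) at ωB97M-V/def2-TZVP//B3LYP-D3(BJ)/def2-SVP in the gas phase. Changing the standard state brings us to a 7.8 kcal/mol barrier above the reactant at its lowest located minimum, in free energy (harmonic, 1 M) at ωB97M-V/def2-TZVP//B3LYP-D3(BJ)/def2-SVP in the gas phase, and beside it stands a 7.4 kcal/mol barrier above the reactant at its lowest located minimum, in free energy (low modes after Grimme, 1 M) at ωB97M-V/def2-TZVP//B3LYP-D3(BJ)/def2-SVP in the gas phase.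

Next, let us hold the structures still and change the method applied to them. On the geometries optimised at B3LYP-D3(BJ)/def2-SVP, the saddle point's and those of the minima on both sides, the barrier in electronic energy above the reactant at its lowest located minimum in the gas phase comes to 8.8 kcal/mol at B3LYP-D3(BJ)/def2-SVP, 10.0 kcal/mol at B3LYP-D3(BJ)/6-31G(d), 9.1 kcal/mol at ωB97X-D/def2-TZVP and 9.0 kcal/mol at ωB97M-V/def2-TZVP. Set against the geometry's own level, going from B3LYP-D3(BJ)/def2-SVP to B3LYP-D3(BJ)/6-31G(d)//B3LYP-D3(BJ)/def2-SVP, in electronic energy in the gas phase, raises the barrier, counted from the reactant at its lowest located minimum, by 1.2 kcal/mol. For the second comparison, going from B3LYP-D3(BJ)/def2-SVP to ωB97X-D/def2-TZVP//B3LYP-D3(BJ)/def2-SVP, in electronic energy in the gas phase, moves the barrier, counted from the reactant at its lowest located minimum, by 0.3 kcal/mol: the two values count as about the same.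

Last comes the medium. Going from the gas phase to a conductor-like polarizable continuum model of acetonitrile at B3LYP-D3(BJ)/def2-SVP, in electronic energy, lowers the barrier, counted from the reactant at its lowest located minimum, by 1.1 kcal/mol, and going from the gas phase to the SMD (solvation model based on density) continuum model of acetonitrile at B3LYP-D3(BJ)/def2-SVP, in electronic energy, lowers the barrier, counted from the reactant at its lowest located minimum, by 1.8 kcal/mol. For the second solvent, going from the gas phase to the SMD (solvation model based on density) continuum model of toluene at B3LYP-D3(BJ)/def2-SVP, in electronic energy, lowers the barrier, counted from the reactant at its lowest located minimum, by 1.1 kcal/mol. With the other continuum model, going from the gas phase to a conductor-like polarizable continuum model of toluene at B3LYP-D3(BJ)/def2-SVP, in electronic energy, moves the barrier, counted from the reactant at its lowest located minimum, by 0.6 kcal/mol: the two values count as about the same.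

That leaves the far end of the path, where the chlorinated alkene stands. The step has a reaction energy that comes to -58.9 kcal/mol between the minima at the two ends of the path, in electronic energy at ωB97M-V/def2-TZVP//B3LYP-D3(BJ)/def2-SVP in the gas phase. The geometry's own level gives a reaction energy that comes to -63.6 kcal/mol between the minima at the two ends of the path, in electronic energy at B3LYP-D3(BJ)/def2-SVP in the gas phase.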